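In `C[C:5](=O)[N:7](O)[CH:9]=O>>C[CH:5]=O.O=[C:9]=[N:7]O`, the bonds to be made and broken are these: C5-H9 forms, C9-H9 breaks and N7-C5 breaks. A class means here the same pattern of bonds that form, break or change their order, between the same elements; its members are steps of two public data sets, computed anew.

The reactant is a single open-chain molecule, `C[C:5](=O)[N:7](O)[CH:9]=O`, and it has no formal charges as drawn. Its centre is N7, which bears three groups: an acetyl group through C5, a formyl group through C9, and a hydroxyl group through its oxygen. C5 carries a methyl group and a doubly bonded oxygen in addition to N7. C9 carries a doubly bonded oxygen, N7 and H9, the formyl hydrogen. The chain C5, N7, C9 therefore has N7 in the middle, with H9 attached at the C9 end. This step has one reactant and two products, and H9 is the one hydrogen that changes its position, passing from C9 to C5. At the saddle point the four reacting atoms C5, N7, C9 and H9 form a ring. The methyl group, the hydroxyl group and the two doubly bonded oxygens are attached to these atoms, and none of their bonds is among those that change. The break of N7-C5 divides the molecule into two fragments. One is `C[CH:5]=O`, acetaldehyde, in which C5 bears the former H9 in the position that N7 held. The other is `O=[C:9]=[N:7]O`, an isocyanate carrying the hydroxyl group on nitrogen, in which N7-C9 rises to a double bond and C9 bears two double bonds and no hydrogen.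

On geometries from B3LYP-D3(BJ)/def2-SVP throughout: electronic energies in the gas phase, with barriers from the minimum at the reactant end of the path. This step's barrier is 79.9 kcal/mol at M06-2X/def2-TZVP and 77.6 kcal/mol at ωB97M-V/def2-TZVP: it moves by -2.3 kcal/mol. Over 86 steps of the class, computed alike, that change has a median of -1.1 kcal/mol; its middle eight tenths run from -2.0 kcal/mol to -0.3 kcal/mol: this step lies under the lower end of that span. For a next step of this class computed alike: add the class's median to the barrier at M06-2X/def2-TZVP and allow for 0.9 kcal/mol: in eight of ten or more of these steps the sum lay that near the barrier at ωB97M-V/def2-TZVP. This step's own sum, 78.8 kcal/mol, misses its barrier at ωB97M-V/def2-TZVP by 1.2 kcal/mol: more than the allowance; taken as it is, the barrier at M06-2X/def2-TZVP misses that at ωB97M-V/def2-TZVP by 2.3 kcal/mol; this step is itself among the 86 steps counted.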